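`C[C:7](C)=[CH2:3].C[C:8](=[O:2])[O:6][OH:5]>>C[C:7]1(C)[CH2:3][O:5]1.C[C:8]([OH:2])=[O:6]`

`CO[C:7](C)=[CH2:3].C[C:8](=[O:2])[O:6][OH:5]>>CO[C@@:7]1(C)[CH2:3][O:5]1.C[C:8]([OH:2])=[O:6]`

Taken from left to right as drawn, the one reaction is an epoxidation of an alkene by a peracid (the Prilezhaev reaction) and so is the other.

The one change between the two alkenes is a single group on C7: the methyl member carries a second methyl group there, and the methoxy member carries a methoxy group in its place. On the left-hand side of each reaction stand that alkene, with C7 doubly bonded to the methylene carbon C3, and the peracid, in which C8 bears doubly bonded O2 and singly bonded O6, and O6 is bonded to O5, which bears H5. On the right-hand side stand an epoxide and acetic acid. The epoxide is a three-membered ring of C7, C3 and O5. In the acetic acid, C8 bears doubly bonded O6 and singly bonded O2, which now carries the former H5. For both reactions, the right-hand side has the new bonds C3-O5, C7-O5 and H5-O2, while O5-H5 and O5-O6 are lost. C3-C7 drops to a single bond, C8-O2 drops to a single bond, and O6-C8 rises to a double bond. The changed group stands directly on C7, an atom whose bonds change: on the alkene carbon at the left, on the ring carbon at the right.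

Right-hand side less left-hand side, taken between the separate, relaxed molecules of the two sides: that is either member's reaction energy; the structures of reactants and products were optimised once, at B3LYP-D3(BJ)/def2-SVP, and both levels use them; the reaction energies compared are electronic ones, for the gas phase; lower means further towards the negative; at 1.0 kcal/mol or less apart, two reaction energies are too close to call. At B3LYP-D3(BJ)/def2-SVP the reaction energy of the methyl member is -49.0 kcal/mol and that of the methoxy member -47.2 kcal/mol; the two differ by 1.8 kcal/mol, with the methyl member the lower. At B3LYP-D3(BJ)/def2-TZVP the methyl member shows a reaction energy of -46.4 kcal/mol, the methoxy member one of -44.2 kcal/mol; the methyl member's reaction energy is the lower of the two, by 2.2 kcal/mol. Run the methoxy member's reaction forwards and the methyl member's backwards, on paper: the energy of that exchange is the methoxy member's reaction energy less the methyl member's. On going from B3LYP-D3(BJ)/def2-SVP to B3LYP-D3(BJ)/def2-TZVP the reaction energy of the methyl member shifts by +2.6 kcal/mol, the one of the methoxy member by +3.0 kcal/mol; that takes the difference from +1.8 kcal/mol to +2.2 kcal/mol: a change of 0.4 kcal/mol. For 570 pairs from 412 reactions of the class, signs aside, the median is 2.9 kcal/mol for a reaction energy's shift and 0.2 kcal/mol for a difference's change, and 0.5 kcal/mol bounds the change in eight pairs out of ten; 314 pairs can be ranked at B3LYP-D3(BJ)/def2-SVP, and at B3LYP-D3(BJ)/def2-TZVP the ranking is unchanged in 302, reversed in none and lost, as too close, in 12; this pair was itself counted. If a further pair from the class is to be judged, the difference at B3LYP-D3(BJ)/def2-SVP is kept as the estimate at B3LYP-D3(BJ)/def2-TZVP, with 0.5 kcal/mol either way covering eight cases out of ten; the lower member stays the lower in 302 of 314 pairs that can be ranked; single reaction energies are shifted at least twice as much, 2.9 kcal/mol against 0.2 kcal/mol in the median; the 0.5 kcal/mol reflects how the differences scatter, not how accurate either level is. Carried over unchanged, this pair's difference would be off by 0.4 kcal/mol, within the 0.5 kcal/mol allowed; the ranking is the same both times: the methyl member lies lower at B3LYP-D3(BJ)/def2-SVP and at B3LYP-D3(BJ)/def2-TZVP.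

How often such an estimate holds was counted on some computed cases of the class; for further cases it may hold less often.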